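`O=[c:9]1[o:2][c:7](-c2ccc(-c3cc(F)cc(F)c3)o2)[n:6][s:3]1>>O=[C:9]=[O:2].Fc1cc(F)cc(-c2ccc([C:7]#[N+:6][S-:3])o2)c1`

`COc1cccc(-c2ccc(-[c:7]3[n:6][s:3][c:9](=O)[o:2]3)o2)c1>>COc1cccc(-c2ccc([C:7]#[N+:6][S-:3])o2)c1.O=[C:9]=[O:2]`

As drawn, from left to right, either reaction is a loss of carbon dioxide from a 1,3,4-oxathiazol-2-one to a nitrile sulfide.

In the 3,5-difluorophenyl member and the 3-methoxyphenyl member alike, the reacting part is one five-membered ring, which runs O2, C7, N6, S3, C9 and back to O2. C9 carries an exocyclic carbonyl oxygen and is bonded to both O2 and S3, and C7 carries a furan ring. The furan is joined to C7 through one of the two carbons flanking its oxygen, and its other flanking carbon bears a benzene ring. Two bonds of the five-membered ring break, C7-O2 and S3-C9, and these are the same two in both reactions. No new bond between separate atoms forms. C9 leaves with O2 and the carbonyl oxygen as carbon dioxide, in which C9-O2 is a double bond. The other product keeps C7, N6 and S3 as an open chain on the furan: C7-N6 is a triple bond, N6 bears a formal positive charge and S3, at the end of the chain, a formal negative charge. The one change between the members lies on the benzene ring. The 3,5-difluorophenyl member has two fluorine atoms there, at the two positions meta to the furan; the 3-methoxyphenyl member has one methoxy group at a meta position. This group sits further off, on neither a reacting atom nor a neighbour of one, with the furan ring between the benzene ring and C7.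

No lower barrier is named where the two lie within 1.0 kcal/mol; either member's barrier starts from the reactant at its lowest located minimum; the kind of energy and the medium stay the same throughout: electronic energy, in the gas phase; each structure is the one optimised at B3LYP-D3(BJ)/def2-SVP, whatever the level of its energy.

At M06-2X/def2-TZVP, the 3,5-difluorophenyl member has a barrier of 42.8 kcal/mol and the 3-methoxyphenyl member one of 42.0 kcal/mol; with 0.8 kcal/mol between the two, the barriers are too close to call.

At ωB97M-V/def2-TZVP one finds a barrier of 43.9 kcal/mol for the 3,5-difluorophenyl member and of 42.7 kcal/mol for the 3-methoxyphenyl member; between the two lies a gap of 1.2 kcal/mol, the 3-methoxyphenyl member being the lower.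

The 3,5-difluorophenyl member's barrier moves by +1.1 kcal/mol from M06-2X/def2-TZVP to ωB97M-V/def2-TZVP, the 3-methoxyphenyl member's by +0.7 kcal/mol; the gap between the two, counted as the 3-methoxyphenyl member's barrier less the 3,5-difluorophenyl member's, changes from -0.8 kcal/mol to -1.2 kcal/mol, by 0.4 kcal/mol.

Over 189 counted pairs, made of 157 reactions of this class, 1.1 kcal/mol is the median size of a barrier's move and 0.1 kcal/mol that of a gap's; eight of ten gaps move by 0.3 kcal/mol or less; of the 97 pairs with a called gap at M06-2X/def2-TZVP the order is the same at ωB97M-V/def2-TZVP for 96, the other way round for none and too close to call for 1; this pair is one of those counted.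

As for a further pair of this class, the estimate of the gap at ωB97M-V/def2-TZVP is the gap at M06-2X/def2-TZVP, to within 0.3 kcal/mol in eight cases of ten; a barrier by itself moves by 1.1 kcal/mol in the median, at least twice as far as a gap (0.1 kcal/mol); how true either level is lies outside these numbers.

With 0.4 kcal/mol, the move of this pair's gap lies beyond the allowance of 0.3 kcal/mol; the order of the two is too close to call at M06-2X/def2-TZVP and called at ωB97M-V/def2-TZVP, with the 3-methoxyphenyl member the lower.

How often such an estimate holds was counted on some computed cases of the class; for further cases it may hold less often.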